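`CC[c:5]1o[cH:2][cH:4][cH:8]1.O=C[C:3](F)=[CH2:1]>>CC[C@:5]12O[C@H:2]([CH:4]=[CH:8]1)[C@@:3](F)(C=O)[CH2:1]2`

`CO[c:5]1o[cH:2][cH:4][cH:8]1.O=C[C:3](F)=[CH2:1]>>CO[C@@:5]12O[C@@H:2]([CH:4]=[CH:8]1)[C@:3](F)(C=O)[CH2:1]2`

Each of the two reactions drawn here, read from left to right, is a Diels-Alder reaction.

The ethyl member and the methoxy member share one dienophile, an acrolein that carries fluorine on its alpha carbon: C3 holds the fluorine and the formyl group and is double-bonded to the methylene end, C1. The diene in each member is a furan, a five-membered ring of four carbons and one oxygen. Going round from the oxygen, the ring carbons run C5, C8, C4, C2, and the oxygen links C2 back to C5. In both members two new bonds form, C5-C1 and C2-C3, and no bond breaks as drawn. C1-C3, C5-C8 and C4-C2 each drop to a single bond, and C8-C4 rises to a double bond. The one group that is changed sits on C5: an ethyl group in the ethyl member, a methoxy group in the methoxy member. C5 gains a bond, so the changed group stands directly on a reacting atom, while C2 carries a hydrogen in both. Each product is a six-membered carbocycle, C5, C8, C4, C2, C3, C1, with the oxygen bridging C5 and C2. C3 keeps its fluorine and formyl group, and C5 keeps the ethyl or methoxy group.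

Both members' barriers are counted from the separated molecules; one set of geometries, from the gas phase, serves both media; the numbers compared are electronic energies at B3LYP-D3(BJ)/def2-SVP; a gap is called only where it is larger than 1.0 kcal/mol.

The barriers in the gas phase are 12.8 kcal/mol for the ethyl member and 12.4 kcal/mol for the methoxy member; at 0.4 kcal/mol apart the two are too close to call.

The ethyl member's barrier stands at 10.6 kcal/mol and the methoxy member's at 12.5 kcal/mol in a conductor-like polarizable continuum model of acetonitrile: the two lie 1.9 kcal/mol apart, and the ethyl member has the lower barrier.

Between the gas phase and the conductor-like model of acetonitrile the two barriers move by -2.2 kcal/mol (the ethyl member) and +0.1 kcal/mol (the methoxy member): the gap (the methoxy member's barrier less the ethyl member's) goes from -0.4 kcal/mol to +1.9 kcal/mol and so moves by 2.3 kcal/mol.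

Among 3,459 counted pairs that 3,704 reactions of the class form, by size, the median move is 0.8 kcal/mol for a barrier and 0.4 kcal/mol for a gap, and eight gaps of ten move by 1.0 kcal/mol or less; where the gap is called in the gas phase, in 2,014 pairs, the order holds in the conductor-like model of acetonitrile in 1,714, turns in 3 and is too close to call in 297; the count holds this pair too.

Should a further pair of this class come up, the gap in the conductor-like model of acetonitrile is usually found within 1.0 kcal/mol of the gap in the gas phase; a barrier by itself moves by 0.8 kcal/mol in the median, at least twice as far as a gap (0.4 kcal/mol); how true the continuum model is lies outside these numbers.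

The gap of this pair moves by 2.3 kcal/mol, which lies beyond the 1.0 kcal/mol of eight in ten; and an order that cannot be called in the gas phase is called in the conductor-like model of acetonitrile: the lower barrier is the ethyl member's.

How often such an estimate holds was counted on some computed cases of the class; for further cases it may hold less often.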